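`C[c:2]1[o:5][c:9](=O)o[c:3]1C`

Four atoms, C2, C3, C9 and O5, make up the ring of reacting atoms at the saddle point. The starting material `C[c:2]1[o:5][c:9](=O)o[c:3]1C` is a five-membered ring in which the carbonyl carbon C9 is held by two ring oxygens. One of them is O5, which is bonded to C2. The second ring oxygen is bonded to C3. C2 and C3 are joined to each other, and each carries a methyl group. In the product `C[C:2](=[O:5])[C:3]1(C)O[C:9]1=O` the ring holds three atoms: C3, C9 and the unlabelled ring oxygen. To get there, C9-O5 breaks and C9-C3 forms, so C9 moves from O5 across to C3. In the same step C2-O5 rises to a double bond, which turns C2 into the carbon of an acetyl group, and C3-C2 drops to a single bond. The whole change reads `C[c:2]1[o:5][c:9](=O)o[c:3]1C>>C[C:2](=[O:5])[C:3]1(C)O[C:9]1=O`.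

How high is the saddle point of such a shift, and how much does the answer depend on the level at which the energy is taken? A convention comes in here: the level is B3LYP-D3(BJ)/def2-SVP in the gas phase and the energies are given in electronic energy, unless something else is named; a barrier is counted from the minimum at the reactant end of the path. The saddle point and the minima on both sides of it were optimised at that level, and every other level is a single point on those structures. The calculation gives a barrier in electronic energy above the minimum at the reactant end of the path at B3LYP-D3(BJ)/def2-SVP in the gas phase that comes to 66.4 kcal/mol. The product minimum is reached with a reaction energy in electronic energy between the minima at the two ends of the path at B3LYP-D3(BJ)/def2-SVP in the gas phase that comes to 33.1 kcal/mol.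

What happens when the dispersion term is left out of the energy? The calculation then gives a barrier in electronic energy above the minimum at the reactant end of the path at B3LYP/def2-SVP//B3LYP-D3(BJ)/def2-SVP in the gas phase that comes to 66.6 kcal/mol, and set against B3LYP-D3(BJ)/def2-SVP, B3LYP/def2-SVP//B3LYP-D3(BJ)/def2-SVP moves the barrier, counted from the minimum at the reactant end of the path, by 0.2 kcal/mol, which counts as about the same, both in electronic energy in the gas phase. Next come the two levels with the triple-zeta basis set. The first of them yields a barrier in electronic energy above the minimum at the reactant end of the path at M06-2X/def2-TZVP//B3LYP-D3(BJ)/def2-SVP in the gas phase that comes to 69.7 kcal/mol. As for the shift, set against B3LYP-D3(BJ)/def2-SVP, M06-2X/def2-TZVP//B3LYP-D3(BJ)/def2-SVP raises the barrier, counted from the minimum at the reactant end of the path, by 3.2 kcal/mol, both in electronic energy in the gas phase. For the product side the same level gives a reaction energy in electronic energy between the minima at the two ends of the path at M06-2X/def2-TZVP//B3LYP-D3(BJ)/def2-SVP in the gas phase that comes to 33.7 kcal/mol. The remaining level yields a barrier in electronic energy above the minimum at the reactant end of the path at ωB97M-V/def2-TZVP//B3LYP-D3(BJ)/def2-SVP in the gas phase that comes to 66.6 kcal/mol, beside a reaction energy in electronic energy between the minima at the two ends of the path at ωB97M-V/def2-TZVP//B3LYP-D3(BJ)/def2-SVP in the gas phase that comes to 32.0 kcal/mol. Here set against B3LYP-D3(BJ)/def2-SVP, ωB97M-V/def2-TZVP//B3LYP-D3(BJ)/def2-SVP moves the barrier, counted from the minimum at the reactant end of the path, by 0.2 kcal/mol, which counts as about the same, both in electronic energy in the gas phase.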